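Student: What has to change in `C[Si:8](C)(C)[CH2:4][C:1](c1ccc(C#N)cc1)=[O:3]>>C[Si:8](C)(C)[O:3][C:1](c1ccc(C#N)cc1)=[CH2:4]`, atom by atom?

Tutor: Two bonds are at stake as drawn: Si8-O3 is the new bond on the product side, and Si8-C4 is the one that is gone.

The step drawn here, read from left to right, is a 1,3-shift of a silyl group from carbon to oxygen.

On the left stands a ketone. Its carbonyl carbon C1 carries the double-bonded oxygen O3, a benzene ring and the methylene carbon C4. The benzene ring has a cyano group on the carbon para to C1. C4 has two hydrogens, and its remaining partners are C1 and the silicon Si8. Si8 bears three methyl groups, and C4 is its fourth neighbour. O3 has C1 as its one neighbour on this side. Read along the chain Si8, C4, C1, O3, and silicon and oxygen stand at the two ends, with two carbons between them.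

On the right stands a silyl enol ether, an isomer of the ketone, and both molecules are neutral as drawn. O3 now has two neighbours, C1 and Si8, and C1-O3 drops to a single bond. C4-C1 rises to a double bond. C4 has become a methylene end, with C1 as its one heavy neighbour. The silicon at the far end of the new chain is bound to oxygen, and the carbon that held it carries none.

All energies are electronic energies in the gas phase; reaction energies are differences between the reactant and the product, each at its lowest located minimum; only the level of the energy changes: the geometries are those of B3LYP-D3(BJ)/def2-SVP. From B3LYP-D3(BJ)/def2-SVP to B3LYP-D3(BJ)/def2-TZVP this step's reaction energy goes from -7.6 kcal/mol to -10.4 kcal/mol; that is a shift of -2.8 kcal/mol. For this class (203 counted steps), the same change of level shifts the reaction energy by -2.5 kcal/mol in the median, by -3.3 kcal/mol to -1.8 kcal/mol in eight of ten; among those counted, this step lies inside that span. For a further step of this class, the class's rule gives its reaction energy at B3LYP-D3(BJ)/def2-TZVP as the one at B3LYP-D3(BJ)/def2-SVP less 2.5 kcal/mol, allowing 0.8 kcal/mol (how far the span above reaches from its median); what the margin covers is the shift's spread among the counted steps, not the error of either level. This step by the rule: -7.6 kcal/mol less 2.5 kcal/mol comes to -10.1 kcal/mol; at B3LYP-D3(BJ)/def2-TZVP the calculation gives -10.4 kcal/mol; the difference, 0.3 kcal/mol, is inside the margin.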